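`CC(C)(C)/[CH:8]=[CH:5]/[CH2:4][SiH:3](C)C>>CC(C)(C)[C@H:8]([SiH:3](C)C)[CH:5]=[CH2:4]`

`C[SiH:3](C)[CH2:4]/[CH:5]=[CH:8]/c1ccccc1Cl>>C[SiH:3](C)[C@@H:8](c1ccccc1Cl)[CH:5]=[CH2:4]`

The pair shown is made of two reactions of a single class: each time, from left to right as drawn, a 1,3-silyl shift of an allylsilane.

The tert-butyl member and the 2-chlorophenyl member share the same reacting stretch: a dimethylsilyl silicon, Si3, and the three carbons C4, C5 and C8. On the left-hand side of each reaction, Si3 is bonded to the methylene carbon C4, and C5 and C8 share the double bond. On the right-hand side, Si3 is bonded to C8, and C4 and C5 make up a terminal vinyl group. In both members the right-hand side has the new Si3-C8 bond, and Si3-C4 is gone. C5-C8 drops to a single bond, and C4-C5 rises to a double bond.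

The one group that is changed is the substituent on C8. In the tert-butyl member, its quaternary carbon is bonded straight to C8 and carries three methyl groups. In the 2-chlorophenyl member, a benzene ring is bonded to C8 through one ring carbon. On the left-hand side this group sits on an alkene carbon whose bonds change. On the right-hand side it sits on that same atom, C8, now a stereocentre that also bears Si3, the vinyl group and one hydrogen. The chlorine lies further off, on the ring carbon next to the point of attachment.

Structures are not part of the comparison: reactants and products are those of B3LYP-D3(BJ)/def2-SVP, and so are the harmonic frequencies; two reaction energies within 1.0 kcal/mol of each other are too close to call; otherwise the more negative one is named as the lower; the reaction energies compared come from the single level B3LYP-D3(BJ)/def2-SVP, for the gas phase; both reaction energies are defined alike: the difference between the reactant and the product, each at its lowest located minimum, with the left-hand side subtracted; each free energy is that of ideal gases at 1 atm and 298.15 K.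

The tert-butyl member has a reaction energy of 4.2 kcal/mol in electronic energy, the 2-chlorophenyl member one of 3.9 kcal/mol: a difference of 0.3 kcal/mol, too close to call.

Taken in free energy, the reaction energy is 5.8 kcal/mol in the tert-butyl member's case and 4.4 kcal/mol in the 2-chlorophenyl member's; the two differ by 1.4 kcal/mol, with the 2-chlorophenyl member the lower.

The difference, the 2-chlorophenyl member's reaction energy less the tert-butyl member's, is itself a reaction energy: that of a formal exchange, the 2-chlorophenyl member's reaction run forwards and the tert-butyl member's run backwards.

From electronic energy to free energy, +1.6 kcal/mol is the shift of the tert-butyl member's reaction energy and +0.5 kcal/mol that of the 2-chlorophenyl member's; the difference between the two changes by 1.1 kcal/mol, from -0.3 kcal/mol to -1.4 kcal/mol.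

From 183 reactions of this class 241 pairs were formed and counted: this change of the kind of energy shifts a reaction energy by 0.4 kcal/mol and the difference within a pair by 0.4 kcal/mol, median sizes; in eight pairs out of ten the difference changes by at most 0.9 kcal/mol; a lower member is named in electronic energy in 133 pairs; in free energy that member stays lower in 111, gives way in none, and the call is too close in 22; this pair is one of the pairs counted for the class.

If a further pair from the class is to be judged, estimate the difference in free energy by the one in electronic energy; eight times out of ten the two lie within 0.9 kcal/mol; of the 133 ranked pairs the ranking survives in 111; single reaction energies are shifted no more than differences in this class: 0.4 kcal/mol against 0.4 kcal/mol in the median; whether the harmonic treatment is right in itself, these counts do not say.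

In this pair the difference changes by 1.1 kcal/mol, outside the rule's 0.9 kcal/mol; in electronic energy no lower member can be named, while in free energy the 2-chlorophenyl member lies lower.

How often such an estimate holds was counted on some computed cases of the class; for further cases it may hold less often.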